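Which groups sit on or next to the reacting atoms? The structures as drawn answer that: `C[C:4](=[O:5])[C:9](c1cccnc1)=[C:2]=[O:3].C[C:1]#[CH:10]>>C[c:4]1[o:5][cH:10][c:1](C)[c:2](=[O:3])[c:9]1-c1cccnc1`. As drawn, from left to right, this step is a [4+2] cycloaddition of an alpha-oxoketene with an alkyne to a 4H-pyran-4-one.

What does the ketene carry? In `C[C:4](=[O:5])[C:9](=[C:2]=[O:3])c1cccnc1` the atoms O5, C4, C9 and C2 stand in an unbroken row. O5 is the carbonyl oxygen of an acetyl group, and C4 bears that group's methyl. C9 bears a pyridine ring, attached through a ring carbon separated from the ring nitrogen by one further carbon, and it has no hydrogen. C2 is the central carbon of the ketene, doubly bonded to both C9 and O3, and it bears nothing else.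

What does the alkyne carry? In `[CH:10]#[C:1]C` the two carbons of the triple bond differ: C1 bears a methyl group, while C10 is the terminal carbon and bears a hydrogen.

Which atoms become joined? Two bonds form. O5-C10 joins the acetyl oxygen to the hydrogen-bearing end of the alkyne, and C2-C1 joins the ketene carbon to the methyl-bearing end.

What becomes of the bonds already present? O5-C4 drops to a single bond. C4-C9 rises to a double bond. C9-C2 drops to a single bond. C10-C1, a triple bond in the alkyne, is a double bond as drawn in the product.

What is new in the product? The structure `C[c:4]1[o:5][cH:10][c:1](C)[c:2](=[O:3])[c:9]1-c1cccnc1` holds a new six-membered ring with one ring oxygen, O5, and C2 bears O3 as the ring carbonyl.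

Geometries from B3LYP-D3(BJ)/def2-SVP; on them electronic energies in the gas phase, barriers from the separated molecules. At B3LYP-D3(BJ)/def2-SVP this step's barrier is 18.7 kcal/mol, at B3LYP-D3(BJ)/def2-TZVP 22.1 kcal/mol: a move by +3.4 kcal/mol. That move has a median of +3.4 kcal/mol in its class (47 steps computed alike) and runs from +2.9 kcal/mol to +4.1 kcal/mol in eight of ten: this step lies inside that span. The barrier at B3LYP-D3(BJ)/def2-SVP with the class's median added came within 0.7 kcal/mol of the barrier at B3LYP-D3(BJ)/def2-TZVP in eight of ten or more of these steps: allow for as much on a next step of the class. Tried on this step: 22.1 kcal/mol expected, 22.1 kcal/mol found at B3LYP-D3(BJ)/def2-TZVP: off by 0.0 kcal/mol, inside the allowance.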